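Two molecules meet in this step: `[OH:4][CH2:8][OH:7]` and `C[C:1](N)=[O:2]`. In the diol, C8 bears the hydrogen H8 and two hydroxyl groups, one through O4, which holds H4, and one through O7. In the amide, C1 bears a methyl group, an amino group and the doubly bonded oxygen O2. With labels the step is `[OH:4][CH2:8][OH:7].C[C:1](N)=[O:2]>>[OH:7][CH:8]=[O:4].C[CH:1](N)[OH:2]`.

Which bonds must change? C8-H8 breaks and H8-C1 forms, so one hydrogen passes from carbon to carbon. O4-H4 breaks and H4-O2 forms, so the other hydrogen passes from oxygen to oxygen. C8-O4 rises to a double bond, and C1-O2 drops to a single bond. The reacting atoms C8, H8, C1, O2, H4 and O4 close a ring of six atoms at the transition state. The products are `O=CO` and `CC(N)O`.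

What would one expect from the structures alone? The forecaster reasoned that the amino nitrogen stabilises the amide carbonyl, so that C1 should be a reluctant taker of H8 and the barrier should be high. The forecaster judged the shift of H4 to be the cheaper motion. It reasoned that this shift would make C1 readier to accept H8 and would loosen the hold of C8 on H8. The change at O4-H4 was therefore expected to come before that at H8-C1. The forecaster thought that the poor acceptor should place the transition state late. It expected so uneven a transfer to show as two stages around a single transition state.

Two conventions come before the path is walked. On what counts as a bond order, by bond order is meant the Wiberg bond order in the IAO basis. On the energies, unless something else is named, an energy here is an electronic energy at B3LYP-D3(BJ)/def2-SVP in the gas phase, and a barrier is counted from the complex of the two partners.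

Where do the two hydrogens stand near the reactant end? The four bonds to H8 and H4 are the ones to look at: 24% into the stretch of the path in which the bonds change, the electronic energy at B3LYP-D3(BJ)/def2-SVP in the gas phase stands at 33.9 kcal/mol above the complex of the two partners; H8-C1 is 1.63 Å long (bond order 0.14), H4-O2 is 1.38 Å long (0.24), C8-H8 is 1.14 Å long (0.79), O4-H4 is 1.03 Å long (0.63).

Where does the top of the path lie? The calculation finds that the transition state lies at 43% of the stretch of the path in which the bonds change. On the position: the blind forecast that the transition state would be late does not hold: judged by how far the bond changes have come, the transition state is central.

How do the two transfers compare at that top? For the hydrogen between the oxygens, H4-O2 and O4-H4 are about equally far along at the transition state. For the hydrogen between the carbons, at the transition state, C8-H8 and H8-C1 are about equally far along. Between the two transfers, O4-H4 is further along than H8-C1 at the transition state.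

How high is the top? The calculation gives a barrier of 45.1 kcal/mol in electronic energy above the complex of the two partners at B3LYP-D3(BJ)/def2-SVP in the gas phase. On the same geometry the second method gives a barrier of 48.3 kcal/mol in electronic energy above the complex of the two partners at ωB97M-V/def2-TZVP//B3LYP-D3(BJ)/def2-SVP in the gas phase. On the height: the blind forecast of 36.0 kcal/mol for the barrier in electronic energy above the complex of the two partners at B3LYP-D3(BJ)/def2-SVP in the gas phase came out 9.1 kcal/mol too low.

What is there to see beyond the top? The same four bonds are the ones to look at again, now on the product side: 74% into the stretch of the path in which the bonds change, the electronic energy at B3LYP-D3(BJ)/def2-SVP in the gas phase stands at 35.1 kcal/mol above the complex of the two partners; H8-C1 is 1.13 Å long (bond order 0.79), H4-O2 is 0.97 Å long (0.74), C8-H8 is 1.64 Å long (0.13), O4-H4 is 1.57 Å long (0.13).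

Do the bonds change one after the other along the path? On the sequence: the blind forecast that O4-H4 would change before H8-C1 along the path has the numbers leaning in its favour: they put O4-H4 ahead at the transition state, though not by enough on every measure for a firm call. On the shape of the path: the forecast that the path would run in two stages does not hold: along the path the bonds change in one stage.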